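Step for these notes: `C[C:8](=O)[NH2:2].C/[N:9]=[CH:7]\N>>C[N:9]([C@@H:7](N)[C:8](C)=O)[NH2:2]`.

The forecaster thought of a four-center addition: the single bond between C8 and N2 would add across the double bond between C7 and N9. Partner A is `C[C:8]([NH2:2])=O`, which bears N2 and C8, and partner B is `C/[N:9]=[CH:7]\N`, which bears C7 and N9. Reading the drawing, C8 is the carbonyl carbon of partner A and also carries a methyl group, while N2 is its amino nitrogen. In partner B, C7 carries an amino group and a hydrogen, and N9 carries a methyl group. Two bonds form, C7-C8 and N9-N2. One bond breaks, C8-N2, and C7-N9 drops to a single bond. These changes link C7, C8, N2 and N9 into a ring of four atoms.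

The forecaster reasoned that the lone pair of N2 would stabilise the amide link through the carbonyl group, and that this stabilisation would be lost on the way up. It judged the two new bonds to be weak repayment for that loss. It thought that cyclic four-center exchanges would be costly because the orbitals should overlap poorly. The forecaster concluded that the barrier above the complex of the two partners would be that of a forbidden-like cyclic exchange. The forecaster expected a late transition state because the product would lie above the reactants and the amide bond would have to be largely broken before the new bonds paid back. C8-N2 should already be well stretched at that point, and N9-N2 should already be substantially formed.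

Now the calculation, beginning with the shape of the path: the path has a single stage. On the orbital side, partner A has the HOMO of partner A at -6.8 eV at B3LYP-D3(BJ)/def2-SVP and the LUMO of partner A at 0.8 eV at B3LYP-D3(BJ)/def2-SVP. Partner B has the HOMO of partner B at -6.3 eV at B3LYP-D3(BJ)/def2-SVP and the LUMO of partner B at 1.0 eV at B3LYP-D3(BJ)/def2-SVP. The gap from the HOMO of partner A to the LUMO of partner B at B3LYP-D3(BJ)/def2-SVP, 7.7 eV, is larger than the gap from the HOMO of partner B to the LUMO of partner A at B3LYP-D3(BJ)/def2-SVP, 7.1 eV.

For the energies, what follows is electronic energy at ωB97M-V/def2-TZVP on geometries from B3LYP-D3(BJ)/def2-SVP in the gas phase wherever nothing else is named, with each barrier counted from the complex of the two partners. The calculation gives this step a 91.0 kcal/mol barrier in electronic energy above the complex of the two partners at ωB97M-V/def2-TZVP//B3LYP-D3(BJ)/def2-SVP in the gas phase. The blind forecast of 58.0 kcal/mol for the barrier in electronic energy above the complex of the two partners at ωB97M-V/def2-TZVP//B3LYP-D3(BJ)/def2-SVP in the gas phase was 33.0 kcal/mol too low. Between the two ends of the path lies a 29.0 kcal/mol reaction energy in electronic energy between the minima at the two ends of the path at ωB97M-V/def2-TZVP//B3LYP-D3(BJ)/def2-SVP in the gas phase.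

On to the geometry of the ring. Take the bond that breaks, with C8-N2 at 1.37 Å at the reactant end of the path and then C8-N2 at 1.55 Å at the transition state. The forecast of 1.95 Å for C8-N2 was 0.40 Å too long. The new nitrogen-nitrogen bond ends with N9-N2 at 1.42 Å at the product end of the path, and on the way there the path passes N9-N2 at 1.95 Å at the transition state. The forecast of 1.70 Å for N9-N2 was 0.25 Å too short. The new carbon-carbon bond has C7-C8 at 1.78 Å and C7-C8 at 1.54 Å at the product end of the path.

Next, bond orders: the bond orders are of Wiberg's kind, in the IAO basis and the charges are IAO charges, at B3LYP-D3(BJ)/def2-SVP. The four-atom ring carries a C7-C8 bond order of 0.59 at the transition state and an N9-N2 bond order of 0.48. Beside these stand a C8-N2 bond order of 0.81 and a C7-N9 bond order of 1.18. Put as progress, C7-C8 stands at 63% of its change in bond order, N9-N2 stands at 47% of its change in bond order, and C8-N2 stands at 34% of its change in bond order. At the transition state, C8-N2 is less advanced than C7-C8, and along the path C7-C8 changes before C8-N2. On average the three forming and breaking bonds stand at 48% of their change in bond order at the transition state. The blind forecast that the transition state would be late does not hold: this is a central transition state.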